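I begin with what is drawn: `C[C@H]1C[C@@H:4](NC(=O)c2ccc(Cl)cc2)[C@@H](CC1)C(C)C.O=C1c2ccccc2C(=O)[N:3]1[O:1]>>[C@@H]1(C)CC[C@@H](C(C)C)[C:4](NC(c2ccc(cc2)Cl)=O)C1.c1cccc2C(=O)[N:3]([OH:1])C(c12)=O`. On the left, C4 is a ring carbon of the substrate. It bears H4 and the amide nitrogen. The phthalimide oxyl carries O1 on N3. On the right, the former H4 is bonded to O1 and C4 has lost it. So H4-O1 forms and C4-H4 breaks. As drawn, the step is a hydrogen atom transfer to the phthalimide N-oxyl radical.

Now the forecast. The forecaster was given the structures, the bonds that change, the method and the questions, and no number. The forecaster reasoned that the nitrogen lone pair should help the new radical at C4 only moderately. It expected the amide carbonyl and the chlorobenzoyl group to hold that lone pair in part. The forecaster judged that C4-H4 should be weaker than an ordinary secondary bond. It reasoned that the new bond to oxygen should be fairly weak, so the step should be mildly uphill. The electrophilic oxyl oxygen should suit the hydridic bond at C4, and that polar effect should lower the barrier somewhat. The hindered tertiary centre at C4 should work against this. The forecaster expected part of the binding between the partners to be lost at the saddle point. The forecaster concluded with one figure for the barrier.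

The forecaster reasoned that a mildly uphill step should have a slightly late transition state. It expected C4-H4 to be clearly stretched there. The forecaster expected H4-O1 to be the shorter of the two, because oxygen should have the smaller reach and that bond should be nearly formed.

I turn to the energies. Gas-phase electronic energy is meant, counted from the partners' complex. A neural network potential named OrbMol v2 gave energies and structures. The potential was fitted to ωB97M-V/def2-TZVPD. A small network taught on like steps at the potential's target DFT level adjusted the electronic energies and left the geometries unchanged. I commit to the calculated climb: a barrier that comes to 22.2 kcal/mol. The blind forecast of 14.0 kcal/mol for the barrier lay 8.2 kcal/mol too low. For the whole step I note an energy change of 11.2 kcal/mol from the first minimum to the last, where the products stay together as one complex. A single conformer and arrangement of the partners was followed, and a lower one is not ruled out.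

Now the geometry. The oxyl group comes next, and I read N3-O1 measuring 1.25 Å at the start of the path, N3-O1 measuring 1.32 Å at the saddle point and N3-O1 measuring 1.36 Å at the product end.

I go to the carbon side. I find C4-H4 measuring 1.09 Å at the path's reactant end and C4-H4 measuring 1.29 Å at the transition state. The forecast of 1.32 Å for C4-H4 was 0.03 Å too long.

The oxygen side remains. I find H4-O1 of length 0.98 Å at the end of the path and H4-O1 measuring 1.27 Å at the saddle point. The guess of 1.20 Å for H4-O1 was 0.07 Å too short. Zero-point energy is not part of the electronic energies, and a hydrogen moves in this step.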